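`Fc1cccc([C@H:2]([F:8])[CH2:6][SiH3:1])c1`

Carbon C2 carries F8 and an aryl ring with a fluorine in the meta position. Its neighbour C6 is a methylene carbon that bears the silyl group through Si1. The step as drawn is `Fc1cccc([C@H:2]([F:8])[CH2:6][SiH3:1])c1>>Fc1cccc([CH:2]=[CH2:6])c1.[F:8][SiH3:1]`. As drawn, from left to right, this step is a four-centre beta-elimination of a 2-substituted ethylsilane. Reading the drawing from left to right, Si1-F8 forms, Si1-C6 and C2-F8 break, and C6-C2 rises to a double bond.

From these structures the forecaster reasoned that the strong new silicon-fluorine bond would drive the step, and that the awkward four-centre arrangement would mainly set the barrier. The forecaster reasoned that the aryl ring on C2 would support positive charge there, and that the ring fluorine would blunt this help only slightly. Silicon should expand its coordination, so F8 should begin to bind Si1 while still attached to C2. The forecaster thought C2-F8 would lengthen first, and it expected Si1-C6 to release its electrons only afterwards. Both bonds should be changing at the saddle point, so the transition state should lie roughly midway along the path. The forecaster judged this asynchrony too weak to split the path, and it expected a single stage.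

What follows is electronic energy at B3LYP-D3(BJ)/def2-SVP in the gas phase wherever nothing else is named, with each barrier counted from the minimum at the reactant end of the path. The charges are IAO charges and the bond orders are of Wiberg's kind, in the IAO basis. The atoms to watch are F8 and its two partners, Si1 and C2, along with C6: at 3% of the stretch of the path in which the bonds change the electronic energy at B3LYP-D3(BJ)/def2-SVP in the gas phase is 6.7 kcal/mol above the minimum at the reactant end of the path, with Si1-F8 at 2.46 Å (bond order 0.06), Si1-C6 at 1.91 Å (0.89), C2-F8 at 1.43 Å (0.81).

Where does the transition state lie? The transition state lies at 52% of the stretch of the path in which the bonds change. The blind forecast that the transition state would be central holds: the three forming and breaking bonds have made 51% of their change in bond order at the transition state, on average: by that measure (under 40% early, over 60% late) it is central; where it lies on the way, in per cent of the stretch, is another measure.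

The climb to this saddle point comes out as a barrier of 30.0 kcal/mol in electronic energy above the minimum at the reactant end of the path at ωB97M-V/def2-TZVP//B3LYP-D3(BJ)/def2-SVP in the gas phase. Beside it stands a barrier of 31.9 kcal/mol in electronic energy above the minimum at the reactant end of the path at B3LYP-D3(BJ)/def2-SVP in the gas phase. The blind forecast of 32.0 kcal/mol for the barrier in electronic energy above the minimum at the reactant end of the path at B3LYP-D3(BJ)/def2-SVP in the gas phase lies 0.1 kcal/mol over the calculated value and counts as a hit.

Do the bonds change together or one after the other? C2-F8 is half changed at 44% of the stretch of the path in which the bonds change; Si1-F8 is half changed at 53% of that stretch; Si1-C6 is half changed at 61% of that stretch. At the saddle point itself, the comparison falls on the two breaking bonds: C2-F8 is further along than Si1-C6 at the transition state. Turning to their sequence, the blind forecast that C2-F8 would change before Si1-C6 along the path holds: along the path Si1-C6 lags behind C2-F8. For the profile as a whole, the forecast that the path would run in one stage holds: the path has a single stage.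

Beyond the saddle point, the same three bonds around Si1 and F8 remain the ones to read: at 75% of the stretch of the path in which the bonds change the electronic energy at B3LYP-D3(BJ)/def2-SVP in the gas phase is 21.8 kcal/mol above the minimum at the reactant end of the path, with Si1-F8 at 1.71 Å (bond order 0.56), Si1-C6 at 2.30 Å (0.28), C2-F8 at 2.21 Å (0.06). At 75% of that stretch the path is not yet at its end: the energy there lies 37.2 kcal/mol above the minimum at the product end of the path. Overall the step has a reaction energy in electronic energy between the minima at the two ends of the path at B3LYP-D3(BJ)/def2-SVP in the gas phase that comes to -15.4 kcal/mol.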